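Notes to self, one step, substrate plus chloroacetamide: `c1cc(ccc1F)-c1[nH]c(cc1-c1ccncc1)C1CC[N:4](CC1)[C@@H](CO)[C@@H](O)C.CNC([CH2:6][Cl:5])=O>>CNC(=O)[CH2:6][N@+:4]1([C@@H](CO)[C@H](C)O)CC[C@@H](c2cc(-c3ccncc3)c(-c3ccc(F)cc3)[nH]2)CC1.[Cl-:5]`

N4 is the ring nitrogen of the substrate. It carries three carbons: two ring methylenes and a side-chain carbon, and that side-chain carbon bears two further carbons, each with a hydroxyl group. N4 has no hydrogen on it and no formal charge in the reactant. On the chloroacetamide, C6 is a methylene bonded to Cl5 and to the amide carbonyl carbon, and the amide nitrogen carries a methyl group. Elsewhere on the substrate's ring hangs a pyrrole with a pyridyl and a fluorophenyl group; none of those atoms carries a label in this step.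

Two bonds change: N4-C6 forms and C6-Cl5 breaks. In the product N4 carries four carbons and a formal positive charge, and Cl5 is a chloride ion.

As drawn, the step is a halide displacement at carbon by a tertiary amine.

Questions for the saddle point. How long are N4-C6 and C6-Cl5 there? How much of each bond is present? Which partner gives up electrons? How high does the barrier lie?

Lengths, beginning with the breaking bond. The computation shows C6-Cl5 at 1.79 Å at the path's reactant end and C6-Cl5 measuring 2.35 Å at the transition state. For the forming bond, the optimised structures pair N4-C6 measuring 2.02 Å in the transition structure with N4-C6 measuring 1.52 Å at the end of the path.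

On terms: charges and Wiberg bond orders are from GFN2-xTB. Now the amount of bond in each case. Computed values are a bond order of 0.40 for N4-C6 in the transition state and a bond order of 0.45 for C6-Cl5.

Which way does charge go between the two partners? The substrate has given up charge at the transition state, and the chloroacetamide has taken up charge at the transition state.

The height comes next. Convention for these notes: the scale is gas-phase free energy (low modes treated after Grimme, 1 atm and 298 K), from the partners' complex, except where stated. Behind geometries and energies stands OrbMol v2 (a neural network potential). How high is it, then? In the calculation this step has a 33.8 kcal/mol barrier. The path was traced from a single starting conformer. The potential approximates ωB97M-V/def2-TZVPD.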